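Take the groups on the reacting atoms as drawn in `C[C:8]#[N+:3][S-:2].CO[C@@H](C)[CH:7]=[O:6]>>CO[C@@H](C)[C@@H:7]1[C:8](C)=[N:3][S:2][O:6]1`: a methyl group on C8 and, on C7, one hydrogen and a carbon that carries a methoxy group and a methyl group. As drawn, from left to right, this step is a 1,3-dipolar cycloaddition of a nitrile sulfide to a carbonyl group. This way round is one of two ways in which these two partners could add; calculation alone does not settle which way such partners take in an experiment. What does the nitrile sulfide look like? It is a chain of three atoms, C8, N3 and S2: C8 is triply bonded to N3, N3 carries a formal plus charge, and S2, at the end of the chain, carries a formal minus charge. And the other partner? It is an aldehyde, with C7 doubly bonded to O6, and the carbon beside C7 is a stereocentre. Which bonds change? Two bonds form between the partners: C8-C7 joins carbon to carbon, and S2-O6 joins sulfur to oxygen. C7-O6 drops to a single bond. C8-N3 is triple on the left and double on the right. What is new in the product? You get a five-membered ring of C7, C8, N3, S2 and O6, with no formal charge on any atom and a new stereocentre at C7. C7 now bears C8 and O6 beside its hydrogen and its side chain, and S2 bears N3 and O6. Harmonic frequencies, geometries and energies all come from B3LYP-D3(BJ)/def2-SVP; ideal gases, 1 atm each, 298.15 K; both barriers are heights above the separated molecules; throughout this class two molecules meet at the saddle point. A free energy of activation holds more than the electronic barrier: the changes in zero-point energy and thermal enthalpy, and the entropy change times minus the temperature. For this step the calculation gives 9.5 kcal/mol in electronic energy and 23.1 kcal/mol in free energy: its correction is +13.6 kcal/mol. Two molecules become one unit at the saddle point, so free motion turns into vibration: the entropy term alone comes to +13.0 kcal/mol. The median of the corrections over 52 counted steps of this class is +13.8 kcal/mol; between +12.3 kcal/mol and +15.1 kcal/mol lie four of five; the step told here lies inside that range. A margin of 1.5 kcal/mol around the electronic barrier plus 13.8 kcal/mol took in at least four in five of these steps: keep it for a further step. Tried on this step: 9.5 kcal/mol and 13.8 kcal/mol add up to 23.3 kcal/mol; the calculation gives 23.1 kcal/mol: 0.2 kcal/mol off, inside the margin.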